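`CCC/[C:5](C)=[S+:1]/[O-:6].C[C:4]#[C:9]C=O`

How does this sulfine join the alkyne, and how high is the barrier on the way?

Look for the ring of five atoms in which the bonds change: C5, S1, O6, C9 and C4. Three of these atoms come from the sulfine and two from the alkyne. The reaction as drawn is `CCC/[C:5](C)=[S+:1]/[O-:6].C[C:4]#[C:9]C=O>>CCC[C@@:5]1(C)[S:1][O:6][C:9](C=O)=[C:4]1C`. As drawn, from left to right, this step is a 1,3-dipolar cycloaddition of a sulfine (a thiocarbonyl oxide) to an alkyne.

Read the two partners slowly, atom by atom. In the sulfine, C5 carries a methyl group and a propyl group and is doubly bonded to S1. S1 bears a formal positive charge. O6 is bonded to S1 and bears a formal negative charge. In the alkyne, C4 carries a methyl group, C9 carries an aldehyde group, and a triple bond joins the two carbons.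

Now compare the two sides of the arrow. C5-C4 forms and O6-C9 forms, so two new bonds close the ring. C5-S1 drops to a single bond. C4-C9 drops to a double bond. As drawn, the product carries no formal charges. Its ring runs from C5 through S1, O6, C9 and C4 and back to C5. C5 still holds its methyl and propyl groups, C4 its methyl group and C9 its aldehyde group, and the aldehyde group is drawn unchanged.

That leaves three things open, and the structures alone cannot tell you any of them. Where on the path does the transition state lie? How high is the barrier? Does the path have one stage or several?

One convention comes here: what follows is electronic energy at B3LYP-D3(BJ)/def2-SVP in the gas phase wherever nothing else is named, with each barrier counted from the complex of the two partners. For the bonds, by bond order is meant the Wiberg bond order in the IAO basis, by charge the IAO charge.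

Keep your eye on two distances, the one between C5 and C4 and the one between O6 and C9. In the calculation, 2% into the stretch of the path in which the bonds change, the electronic energy at B3LYP-D3(BJ)/def2-SVP in the gas phase stands at 11.2 kcal/mol above the complex of the two partners; C5-C4 is 2.66 Å long (bond order 0.06), O6-C9 is 2.52 Å long (0.06).

Next, where does the transition state lie? The transition state comes at 38% of the stretch of the path in which the bonds change. And what do the two distances look like at that place? 38% into the stretch of the path in which the bonds change, the electronic energy at B3LYP-D3(BJ)/def2-SVP in the gas phase stands at 20.9 kcal/mol above the complex of the two partners; C5-C4 is 2.19 Å long (bond order 0.37), O6-C9 is 2.17 Å long (0.27). Judged by how far the bond changes have come, the transition state is early.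

Now for the height of the climb. The calculation finds a 20.9 kcal/mol barrier in electronic energy above the complex of the two partners at B3LYP-D3(BJ)/def2-SVP in the gas phase. Beside it stands a 28.6 kcal/mol barrier in electronic energy above the complex of the two partners at ωB97M-V/def2-TZVP//B3LYP-D3(BJ)/def2-SVP in the gas phase.

Take the path as a whole for the remaining question. The path has a single stage.

Now move on along the stretch. Look again at C5-C4 and O6-C9, the two bonds that close the ring. On the computed path, 99% into the stretch of the path in which the bonds change, the electronic energy at B3LYP-D3(BJ)/def2-SVP in the gas phase stands at 26.4 kcal/mol below the complex of the two partners; C5-C4 is 1.59 Å long (bond order 0.94), O6-C9 is 1.42 Å long (0.98). At 99% of that stretch the path is not yet at its end: the energy there lies 24.8 kcal/mol above the minimum at the product end of the path. In the calculation the step has a -51.2 kcal/mol reaction energy in electronic energy between the minima at the two ends of the path at B3LYP-D3(BJ)/def2-SVP in the gas phase. A basis as small as def2-SVP describes oxidised sulfur poorly. On the same geometries the more reliable ωB97M-V/def2-TZVP gives this step a reaction energy of -42.2 kcal/mol.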